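Look first at what hangs on the carbonyl carbon. In `N#Cc1cc[c:9]([C:2](=O)[N:5]=[N+:6]=[N-:1])cc1` the carbonyl carbon C2 is bonded to the ring carbon C9 on one side and to the azide chain N5, N6, N1 on the other, with a cyano group on the ring carbon opposite C9. In `COc1cccc[c:9]1[C:2](=O)[N:5]=[N+:6]=[N-:1]` the same carbonyl azide sits on a ring with a methoxy group on the carbon next to C9. Nothing else differs: the group on C2 is 4-cyanophenyl in one member and 2-methoxyphenyl in the other.

The reactions as drawn are `N#Cc1cc[c:9]([C:2](=O)[N:5]=[N+:6]=[N-:1])cc1>>N#Cc1cc[c:9]([N:5]=[C:2]=O)cc1.[N:6]#[N:1]` and `COc1cccc[c:9]1[C:2](=O)[N:5]=[N+:6]=[N-:1]>>COc1cccc[c:9]1[N:5]=[C:2]=O.[N:6]#[N:1]`. C9-N5 forms, C9-C2 breaks, N5-N6 breaks, C2-N5 rises to a double bond and N6-N1 to a triple bond, while N6 and N1 leave as dinitrogen. So C9 trades C2 for N5 as its partner outside the ring. The methoxy group sits right next to an atom that gains and loses a bond, and the cyano group sits across the ring from it.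

From the structures alone, the forecaster reasoned that the ring would move with its bonding electrons toward an electron-poor nitrogen. A ring better able to bear positive charge at the migrating carbon should then move more readily. A methoxy group next to C9 should feed electrons straight into that carbon. A cyano group across the ring should pull them away. The forecaster expected the 2-methoxyphenyl member to have the lower barrier. It reasoned that the barrier would come largely from the loss of dinitrogen. A clear but moderate gap should then separate the two members.

The level is ωB97M-V/def2-TZVP//B3LYP-D3(BJ)/def2-SVP in the gas phase and the energies are given in electronic energy, unless something else is named; a barrier is counted from the reactant at its lowest located minimum. Now the two barriers in the calculation. The blind forecast that the 2-methoxyphenyl member would have the lower barrier holds: the barrier in electronic energy above the reactant at its lowest located minimum at ωB97M-V/def2-TZVP//B3LYP-D3(BJ)/def2-SVP in the gas phase for the 4-cyanophenyl member, 31.9 kcal/mol, is higher than that for the 2-methoxyphenyl member, 27.3 kcal/mol. As for the size of the gap, the blind forecast of 2.5 kcal/mol for the gap by which the 2-methoxyphenyl member would lie below the other, both barriers taken in electronic energy above the reactant at its lowest located minimum at ωB97M-V/def2-TZVP//B3LYP-D3(BJ)/def2-SVP in the gas phase, came out 2.1 kcal/mol too small. Read from one member to the other, the barrier in electronic energy above the reactant at its lowest located minimum at ωB97M-V/def2-TZVP//B3LYP-D3(BJ)/def2-SVP in the gas phase of the 2-methoxyphenyl member lies 4.6 kcal/mol below that of the 4-cyanophenyl member.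

Next come the transition states, one bond at a time. Charges are IAO charges and bond orders are Wiberg bond orders in the IAO basis, at B3LYP-D3(BJ)/def2-SVP. Three distances are worth reading: C9-N5, which forms, then C9-C2 and N5-N6, which break. The optimised structure of the 4-cyanophenyl member has 2.11 Å for C9-N5 and 1.56 Å for C9-C2 and 1.77 Å for N5-N6 at the transition state of the 4-cyanophenyl member. The 2-methoxyphenyl member has 2.11 Å for C9-N5 and 1.55 Å for C9-C2 and 1.74 Å for N5-N6 at the transition state of the 2-methoxyphenyl member. Across the pair, the two members are about the same in the C9-N5 distance, the C9-C2 distance, the charge on C2, the charge on N5 and the charge on N6, all at the transition state.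

How evenly do the three bonds change? At the transition state of the 4-cyanophenyl member, N5-N6 is further along than C9-N5, and at the transition state of the 4-cyanophenyl member, C9-C2 is less advanced than N5-N6. Turning to the methoxy ring, at the transition state of the 2-methoxyphenyl member, N5-N6 is further along than C9-N5, and at the transition state of the 2-methoxyphenyl member, C9-C2 is less advanced than N5-N6. On the position along the path, the transition state is early in both members. At the product end of the step, the reaction energy in electronic energy between the separate, relaxed molecules of the two sides at ωB97M-V/def2-TZVP//B3LYP-D3(BJ)/def2-SVP in the gas phase for the 4-cyanophenyl member, -54.0 kcal/mol, is higher than that for the 2-methoxyphenyl member, -59.0 kcal/mol.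

Now C9 itself. The charge on C9 at the transition state of the 4-cyanophenyl member, 0.01 e, is more positive than that at the transition state of the 2-methoxyphenyl member, -0.04 e. Does the charge on C9 at the transition state go along with the barrier here?

In this pair the lower barrier in electronic energy above the reactant at its lowest located minimum at ωB97M-V/def2-TZVP//B3LYP-D3(BJ)/def2-SVP in the gas phase goes with the more negative charge on C9 at the transition state.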